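`CC[CH:8]=[N+:2]=[N-:1].NC(=O)[CH:9]=[CH2:4]`

Two groups sit right at the reacting atoms of this pair, an ethyl group on C8 and an amide group on C9, as drawn in `CC[CH:8]=[N+:2]=[N-:1].NC(=O)[CH:9]=[CH2:4]>>CC[C@@H:8]1[N:2]=[N:1][C@H:9](C(N)=O)[CH2:4]1`. The step drawn here, read from left to right, is a 1,3-dipolar cycloaddition of a diazo compound to an alkene. The diazo compound `CC[CH:8]=[N+:2]=[N-:1]` holds a three-atom chain: C8 carries the ethyl group and one hydrogen and is double-bonded to N2, which is double-bonded in turn to the end nitrogen N1. As drawn, N2 has the formal plus charge and N1 the formal minus charge. The alkene `NC(=O)[CH:9]=[CH2:4]` has its double bond between C9 and C4. C9 carries one hydrogen and the amide group, attached through the carbonyl carbon. C4 is the methylene end, with two hydrogens and no substituent. The ethyl carbons and the atoms of the amide group are not among the atoms that change their bonds.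

The ends pair up like this: the carbon end of the diazo chain, C8, meets the methylene end C4, and the nitrogen end N1 meets C9, the carbon holding the amide group. Two bonds form, C8-C4 and N1-C9. C8-N2 drops to a single bond, and C4-C9 drops to a single bond.

The product `CC[C@@H:8]1[N:2]=[N:1][C@H:9](C(N)=O)[CH2:4]1` has a new five-membered ring with no formal charges, and its one ring double bond lies between the two nitrogens. C8 now bears the ethyl group, one hydrogen, N2 and C4; C9 bears the amide group, one hydrogen, N1 and C4. Both C8 and C9 are stereocentres as drawn.

Barriers from the complex of the two partners, in electronic energy, in the gas phase, on geometries optimised at B3LYP-D3(BJ)/def2-SVP. The two molecules first bind to a complex that lies 8.0 kcal/mol below them at B3LYP-D3(BJ)/def2-SVP; from the separated molecules the saddle point stands at 1.1 kcal/mol: the barriers here count from the complex, where the climb starts. The depth of the complex is no sharp number here: in a double-zeta basis close partners borrow each other's basis functions, and that lowers both the complex and the transition state by a few kcal/mol against the separated molecules. +0.7 kcal/mol: by so much this step's barrier moves from B3LYP-D3(BJ)/def2-SVP, 9.1 kcal/mol, to B3LYP-D3(BJ)/def2-TZVP, 9.8 kcal/mol. Of its class 674 steps are computed alike: for them that move has a median of +1.0 kcal/mol, and eight of ten lie between +0.4 kcal/mol and +1.7 kcal/mol: this step lies inside that span. Add the class's median to a barrier at B3LYP-D3(BJ)/def2-SVP: in eight of ten or more of these steps the sum lay within 0.7 kcal/mol of the barrier at B3LYP-D3(BJ)/def2-TZVP; on a next step of the class allow for as much. For this step too the sum came within the allowance: 10.1 kcal/mol, 0.3 kcal/mol from its barrier at B3LYP-D3(BJ)/def2-TZVP; without the median added the miss is 0.7 kcal/mol; this step is one of the 674 steps counted.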